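The question is how high the barrier of `[O:4]=[CH2:5].C=[C:9](N)[NH:1]C(=O)O>>C=[C:9](N)[O:4][CH2:5][NH:1]C(=O)O` lies, how long the changing bonds are at the transition state, and where that transition state sits between reactants and product.

The forecaster saw no number of the calculation; it saw the two structures, the bonds that change, the level and the medium. Partner A is `[CH2:5]=[O:4]`, which bears O4 and C5, and partner B is `C=[C:9](N)[NH:1]C(=O)O`, which bears N1 and C9. In partner A, O4 is double-bonded to C5. In partner B, C9 carries N1, an amino group and a methylene end joined by a double bond, and N1 carries a carboxyl group. Two bonds form, C5-N1 and C9-O4; N1-C9 breaks, and C5-O4 drops to a single bond. At the transition state the reacting atoms form a ring of four atoms: O4, C5, N1 and C9. So partner A enters the N1-C9 bond, and the chain of the product runs from C9 through O4 and C5 to N1.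

The forecaster reasoned that partner A would slip into the N1-C9 bond in one motion. The forecaster judged this exchange of a sigma bond across a pi bond to be disfavoured by orbital symmetry. The forecaster reasoned that the nitrogens on C9 would let that carbon tolerate a partial positive charge. It expected N1 to attack the electrophilic C5 with its lone pair and O4 to swing onto C9. The forecaster thought that this polar character would lower the barrier relative to a purely hydrocarbon four-centre shift. The forecaster inferred a figure for the barrier from these opposing arguments. The forecaster expected a roughly balanced transition state. The forecaster pictured N1-C9 as stretched beyond a normal single bond but not yet severed. It pictured C9-O4 as a bond in the making. It concluded that the transition state would sit centrally between reactant and product.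

Now to the calculation. What follows is electronic energy at ωB97M-V/def2-TZVP on geometries from B3LYP-D3(BJ)/def2-SVP in the gas phase wherever nothing else is named, with each barrier counted from the separated molecules. For the height of the saddle point, the barrier in electronic energy above the separated molecules in the gas phase, always with the saddle point and the minima on both sides as optimised at B3LYP-D3(BJ)/def2-SVP, comes to 55.4 kcal/mol at B3LYP-D3(BJ)/def2-SVP, 59.6 kcal/mol at M06-2X/def2-TZVP and 58.9 kcal/mol at ωB97M-V/def2-TZVP. The blind forecast of 44.0 kcal/mol for the barrier in electronic energy above the separated molecules at ωB97M-V/def2-TZVP//B3LYP-D3(BJ)/def2-SVP in the gas phase lies 14.9 kcal/mol under the calculated value.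

What does it cost to bring the two partners into their shapes at the saddle point? The electronic distortion energy of partner A at B3LYP-D3(BJ)/def2-SVP in the gas phase, 24.8 kcal/mol, is smaller than that of partner B, 63.1 kcal/mol. Against these costs stands an electronic interaction energy of -32.4 kcal/mol between the two distorted partners at the transition state at B3LYP-D3(BJ)/def2-SVP in the gas phase.

Which frontier orbitals face each other across the narrower gap? Partner B offers the HOMO of partner B at -5.8 eV at B3LYP-D3(BJ)/def2-SVP and the LUMO of partner B at 0.4 eV at B3LYP-D3(BJ)/def2-SVP. Partner A offers the HOMO of partner A at -7.4 eV at B3LYP-D3(BJ)/def2-SVP and the LUMO of partner A at -1.3 eV at B3LYP-D3(BJ)/def2-SVP. The gap from the HOMO of partner B to the LUMO of partner A at B3LYP-D3(BJ)/def2-SVP, 4.6 eV, is smaller than the gap from the HOMO of partner A to the LUMO of partner B at B3LYP-D3(BJ)/def2-SVP, 7.8 eV.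

The lengths come next, bond by bond. The breaking bond shows N1-C9 measuring 1.41 Å at the reactant end of the path and N1-C9 measuring 2.02 Å at the transition state. The forecast of 1.85 Å for N1-C9 is 0.17 Å shorter than the calculated value. The bond from carbon to the carbonyl oxygen shows C9-O4 measuring 1.37 Å at the product end of the path and C9-O4 measuring 2.16 Å at the transition state. The forecast of 1.95 Å for C9-O4 is 0.21 Å shorter than the calculated value. The remaining new bond has C5-N1 measuring 1.55 Å and C5-N1 measuring 1.44 Å at the product end of the path.

How far has each bond come at the saddle point? By bond order is meant the Wiberg bond order in the IAO basis, at B3LYP-D3(BJ)/def2-SVP. The optimised structure carries a C5-N1 bond order of 0.81 at the transition state, a C9-O4 bond order of 0.23 and an N1-C9 bond order of 0.36. The carbonyl bond of partner A stands at a C5-O4 bond order of 1.21. C5-N1 stands at 80% of its change in bond order. C9-O4 stands at 22% of its change in bond order. N1-C9 stands at 65% of its change in bond order. At the transition state, C9-O4 is less advanced than C5-N1, and at the transition state, C9-O4 is less advanced than N1-C9.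

The motion across the saddle point is a further view of the same atoms, and the structure has a single imaginary frequency of 400i cm-1. Of the stretching of the three forming and breaking bonds in the imaginary mode, N1-C9 makes up 52%. Of the stretching of the three forming and breaking bonds in the imaginary mode, C9-O4 makes up 38%. Of the stretching of the three forming and breaking bonds in the imaginary mode, C5-N1 makes up 10%.

On average the three forming and breaking bonds stand at 56% of their change in bond order at the transition state. On the position of the saddle point between the two ends of the path, the blind forecast that the transition state would be central holds: the saddle point is central.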